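Two bonds have to be made in `c1ccc(-[c:5]2o[cH:7][cH:3][cH:6]2)cc1.C/[CH:1]=[CH:9]\C=O>>C[C@H:1]1[C@:5]2(c3ccccc3)O[C@@H:7]([CH:3]=[CH:6]2)[C@H:9]1C=O`: C5-C1 forms and C7-C9 forms. Beside them, C1-C9 drops to a single bond, C5-C6 and C3-C7 each drop to a single bond, and C6-C3 rises to a double bond.

The step drawn here, read from left to right, is a Diels-Alder reaction.

In the drawn structures, C5 carries the phenyl group, C9 the formyl group and C1 the methyl group. The six carbons C1, C5, C6, C3, C7 and C9 make up the new ring, and the oxygen bridges C5 and C7. The transition state is endo, with the formyl group s-cis to the C1-C9 double bond, and its reacting atoms form a ring of six atoms.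

How high is the barrier at this saddle point? Which number belongs to that phrase once the kind of energy is named, and how far does the number move among levels applied to one set of geometries? Where does the step end, measured against its start?

A barrier needs a convention before it has a value: unless the sentence names something else, read every energy as electronic energy at ωB97M-V/def2-TZVP on geometries from B3LYP-D3(BJ)/def2-SVP in the gas phase and every barrier as measured from the separated molecules. On this footing, the calculation finds an 18.6 kcal/mol barrier at ωB97M-V/def2-TZVP//B3LYP-D3(BJ)/def2-SVP in the gas phase, in electronic energy, above the separated molecules.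

The other kinds of energy now take their turn at the same saddle point. With zero-point energy included, the step has a 20.0 kcal/mol barrier at ωB97M-V/def2-TZVP//B3LYP-D3(BJ)/def2-SVP in the gas phase, in electronic energy with zero-point energy, above the separated molecules. Enthalpy gives a 19.2 kcal/mol barrier at ωB97M-V/def2-TZVP//B3LYP-D3(BJ)/def2-SVP in the gas phase, in enthalpy, above the separated molecules.

The next quantity is the difference between the transition state and the separated reactants in a chosen standard state, and it is the quantity that enters the rate constant of transition state theory.

For this step, the harmonic treatment yields a 34.0 kcal/mol barrier at ωB97M-V/def2-TZVP//B3LYP-D3(BJ)/def2-SVP in the gas phase, in free energy (harmonic, 1 atm), above the separated molecules. The treatment of low modes brings a 34.4 kcal/mol barrier at ωB97M-V/def2-TZVP//B3LYP-D3(BJ)/def2-SVP in the gas phase, in free energy (low modes after Grimme, 1 atm), above the separated molecules. The standard state is the remaining choice: the harmonic treatment then yields a 32.1 kcal/mol barrier at ωB97M-V/def2-TZVP//B3LYP-D3(BJ)/def2-SVP in the gas phase, in free energy (harmonic, 1 M), above the separated molecules, and the treatment of low modes yields a 32.5 kcal/mol barrier at ωB97M-V/def2-TZVP//B3LYP-D3(BJ)/def2-SVP in the gas phase, in free energy (low modes after Grimme, 1 M), above the separated molecules.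

What happens when the geometries stay as they are and the level of theory changes? With the saddle point and the minima on both sides kept as optimised at B3LYP-D3(BJ)/def2-SVP, the barrier in electronic energy above the separated molecules in the gas phase comes to 17.6 kcal/mol at B3LYP-D3(BJ)/def2-SVP, 16.3 kcal/mol at M06-2X/6-31G(d), 18.1 kcal/mol at ωB97X-D/def2-SVP, 21.3 kcal/mol at ωB97X-D/def2-TZVP and 18.6 kcal/mol at ωB97M-V/def2-TZVP.

Each level can also be held against the one that produced the geometries. In the first comparison, set against B3LYP-D3(BJ)/def2-SVP, M06-2X/6-31G(d)//B3LYP-D3(BJ)/def2-SVP lowers the barrier, counted from the separated molecules, by 1.3 kcal/mol; both barriers are in electronic energy in the gas phase. In the second, set against B3LYP-D3(BJ)/def2-SVP, ωB97X-D/def2-SVP//B3LYP-D3(BJ)/def2-SVP moves the barrier, counted from the separated molecules, by 0.5 kcal/mol: the two values count as about the same; both barriers are in electronic energy in the gas phase. In the third, set against B3LYP-D3(BJ)/def2-SVP, ωB97X-D/def2-TZVP//B3LYP-D3(BJ)/def2-SVP raises the barrier, counted from the separated molecules, by 3.7 kcal/mol; both barriers are in electronic energy in the gas phase.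

That leaves the bridged product at the far end of the path. The step has a 5.6 kcal/mol reaction energy at B3LYP-D3(BJ)/def2-SVP in the gas phase, in electronic energy, between the minima at the two ends of the path. The step has a -4.0 kcal/mol reaction energy at ωB97M-V/def2-TZVP//B3LYP-D3(BJ)/def2-SVP in the gas phase, in electronic energy, between the minima at the two ends of the path.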